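`N#CC/[CH:1]=[CH:3]\[CH2:5][O:8][C:6]#[N:7]`

Bonds N7-C1 and O8-C5 are the two at stake in `N#CC/[CH:1]=[CH:3]\[CH2:5][O:8][C:6]#[N:7]>>N#CC[C@@H:1]([CH:3]=[CH2:5])[N:7]=[C:6]=[O:8]`. As drawn, from left to right, this step is a [3,3]-sigmatropic rearrangement of an allylic cyanate or thiocyanate to an isocyanate or isothiocyanate.

What is the molecule on the left? It is an open chain with a double bond between C1 and C3, drawn cis. C1 carries a methylene group bearing a cyano group, and C3 carries the methylene carbon C5. C5 is bonded to O8, and O8 to C6, the carbon of the cyanate group, which ends in a triple bond to N7.

What is the molecule on the right? It is an open-chain isocyanate. C1 is a stereocentre here, with four different partners: a hydrogen, the methylene group bearing the cyano group, a vinyl group made of C3 and C5, and N7. The isocyanate group runs from N7 through C6 to O8, joined by two double bonds.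

Which bonds differ between the two sides? N7-C1 forms and O8-C5 breaks. C3-C1 drops to a single bond, and C5-C3 rises to a double bond. N7-C6 drops to a double bond, and C6-O8 rises to a double bond.

Both levels are run on one set of geometries, from B3LYP-D3(BJ)/def2-SVP; the energies are electronic, in the gas phase; each reaction energy is taken between the reactant and the product, each at its lowest located minimum. This step's reaction energy is -31.3 kcal/mol at B3LYP-D3(BJ)/def2-SVP and -28.3 kcal/mol at ωB97M-V/def2-TZVP, a shift of +3.0 kcal/mol. For this class (378 counted steps), the median shift is +5.6 kcal/mol, with eight of ten between +2.3 kcal/mol and +8.8 kcal/mol; among those counted, this step lies inside that span. Given a further step of the class, its reaction energy at B3LYP-D3(BJ)/def2-SVP plus 5.6 kcal/mol stands for the one at ωB97M-V/def2-TZVP, give or take 3.3 kcal/mol, that span's farthest reach from its median; what the margin covers is the shift's spread among the counted steps, not the error of either level. This step by the rule: -31.3 kcal/mol plus 5.6 kcal/mol comes to -25.7 kcal/mol; the value computed at ωB97M-V/def2-TZVP is -28.3 kcal/mol, 2.6 kcal/mol away, inside the margin.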